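`[H]/N=[CH:9]\[CH2:3][C:6](N)=[C:1](C)C`

The ring of atoms in which the bonds change has four members at the saddle point, C1, C6, C3 and C9, and it belongs to the reaction `[H]/N=[CH:9]\[CH2:3][C:6](N)=[C:1](C)C>>[H]/N=[CH:9]\[C:1](C)(C)[C:6](N)=[CH2:3]`. The class of this step gathers steps that start from one molecule, drawn from two public data sets and recomputed at one level, in each of which, as here, a carbon-carbon bond forms, a carbon-carbon bond breaks, a carbon-carbon single bond becomes a double bond and a carbon-carbon double bond becomes a single bond. Of a structure only the changing bonds, and which of them have an atom in common, decide on membership; 10 non-hydrogen atoms is the largest member's size. Eight non-hydrogen atoms make up the reactant, six carbons and two nitrogens, and as drawn it contains no ring. It is an open chain that carries an imine at one end and an enamine unit at the other. C9 is the imine carbon: it bears one hydrogen and stands in a double bond to a nitrogen that carries a hydrogen of its own. C3 is a methylene carbon that links C9 to C6. C6 bears an amino group and stands in a double bond to C1, and C1 bears two methyl groups. All four reacting atoms are carbons, and neither C1 nor C6 carries a hydrogen in the reactant. In this step C3-C9 breaks and C1-C9 forms. C3-C6 rises to a double bond, and C6-C1 drops to a single bond. In the product, C1 is a quaternary carbon, bonded to C9, C6 and its two methyl groups. C9 now bears C1 as its carbon neighbour, and C3 is a terminal methylene carbon on the new double bond to C6, which bears the amino group. The two barriers are taken from the minimum at the reactant end of the path; one level serves throughout, B3LYP-D3(BJ)/def2-SVP, for geometries and harmonic frequencies too; free energies are for an ideal gas at 1 atm, 298.15 K; in this class one molecule passes through the saddle point. A free energy of activation holds more than the electronic barrier: the changes in zero-point energy and thermal enthalpy, and the entropy change times minus the temperature. A correction of -1.4 kcal/mol leads from this step's barrier of 63.4 kcal/mol in electronic energy to 62.0 kcal/mol in free energy. -2.1 kcal/mol is the median correction over 812 of the class's steps, and -3.8 kcal/mol to -0.1 kcal/mol holds four in five of them; the step told here lies inside that range. An estimate for a further step of the class: its electronic barrier with 2.1 kcal/mol taken off, give or take 2.0 kcal/mol; at least four counted steps in five bear that out. For this step the median correction gives 61.3 kcal/mol, the computed barrier 62.0 kcal/mol: a gap of 0.7 kcal/mol, inside the margin.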